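Ring first. In `CC(C)O/[CH:7]=[CH:1]/[O:6][CH2:4][CH:8]=[CH2:9]>>CC(C)O[C@H:7]([CH2:9][CH:8]=[CH2:4])[CH:1]=[O:6]` the reacting atoms form, at the saddle point, a ring of six atoms in a boat: C7, C1, O6, C4, C8, C9. Take those atoms in that order in the reactant as drawn, and they make an open chain. C7 and C1 are the two carbons of the enol ether double bond. C7 carries the isopropoxy oxygen and C1 carries O6, and the two oxygens stand trans across that double bond as drawn. O6 is bonded to C4, the methylene carbon of the allyl group. C4 is joined to C8, and C8 is double-bonded to the terminal methylene carbon C9. C7 and C9 are the two ends of the chain, with no bond between them in the reactant.

Now the bookkeeping. C7-C9 forms and O6-C4 breaks: one bond made, one bond lost. The double bonds then have to change places for every atom to keep its valence. C1-O6 rises to a double bond, and so does C4-C8. C7-C1 drops to a single bond, and so does C8-C9.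

What comes out is an aldehyde, with C1 as the formyl carbon and O6 as its oxygen. C7 ends up with four different groups: a hydrogen, the isopropoxy oxygen, the formyl carbon and C9. So C7 is a stereocentre in the product, drawn as one configuration. The allyl group has gone from oxygen to carbon and hangs on by its other end: C9 is now the attached methylene and C4 the terminal one. The isopropoxy group stands on C7 at both ends of the path, and none of its own bonds changes.

How high is the saddle point between these two structures?

No structure was relaxed in a solvent: each number there rests on single points at the gas-phase geometries and is set against the gas phase; energies are electronic, at B3LYP-D3(BJ)/def2-SVP, the barrier counted from the minimum at the reactant end of the path; 0.5 kcal/mol or less counts as about the same. For this rearrangement the calculation finds a barrier of 26.2 kcal/mol in the gas phase. In the conductor-like model acetonitrile lowers the barrier by 1.5 kcal/mol and toluene lowers it by 0.8 kcal/mol. In SMD acetonitrile lowers the barrier by 1.4 kcal/mol and toluene lowers it by 1.0 kcal/mol. The conductor-like model and SMD lie within 0.5 kcal/mol of each other in the barrier, for each solvent. By charge is meant the IAO charge. The labelled atoms are the six chain atoms as drawn, C7, C1, O6, C4, C8 and C9, and at them C7-C9 forms, O6-C4 breaks, C1-O6 and C4-C8 rise to double bonds, and C7-C1 and C8-C9 drop to single bonds. Signs aside, the labelled atoms bear 0.27 e more charge at the transition state than at the reactant end of the path. In every 100 steps computed alike whose labelled atoms bear over 0.10 e more charge, signs aside, at the transition state, acetonitrile in the conductor-like model lowers the barrier in 64, raises it in 16 and leaves it about the same in 20: this step belongs to the 64 with the lower barrier; in SMD acetonitrile lowers this step's barrier.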